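In `C/[CH:8]=[N+:3](/C)[O-:6].c1ccc(C[C:4]#[CH:1])nc1>>C[C@H:8]1[N:3](C)[O:6][CH:1]=[C:4]1Cc1ccccn1` two bonds have to be made, C8-C4 and O6-C1, and none is drawn as breaking. On the left, C8 carries a methyl group and a double bond to the positively charged N3. N3 carries a second methyl group and the negatively charged O6. In the other molecule, C4-C1 is a triple bond: C1 bears a hydrogen, and C4 bears a methylene group that links it to a pyridine ring. On the right, C8-N3 has dropped to a single bond, and C4-C1 is drawn as a double bond.

As drawn, from left to right, this step is a 1,3-dipolar cycloaddition of a nitrone to an alkyne.

At the saddle point the reacting atoms form a ring of five atoms. That saddle point and the minima on both sides were optimised at B3LYP-D3(BJ)/def2-SVP, and each other level below is a single point on those geometries. How high is the barrier at the geometry's own level, and what reaction energy goes with it? What follows is electronic energy at B3LYP-D3(BJ)/def2-SVP in the gas phase, with each barrier counted from the separated molecules, wherever nothing else is named. The calculation finds a 9.1 kcal/mol barrier at B3LYP-D3(BJ)/def2-SVP in the gas phase, in electronic energy, above the separated molecules. Alongside it stands a reaction energy of -48.6 kcal/mol at B3LYP-D3(BJ)/def2-SVP in the gas phase, in electronic energy, between the separate, relaxed molecules of the two sides.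

What do these two numbers come to at the other level with the same basis set? On the same geometries that level gives an 18.5 kcal/mol barrier at B3LYP/def2-SVP//B3LYP-D3(BJ)/def2-SVP in the gas phase, in electronic energy, above the separated molecules. For the whole step it gives a reaction energy of -40.9 kcal/mol at B3LYP/def2-SVP//B3LYP-D3(BJ)/def2-SVP in the gas phase, in electronic energy, between the separate, relaxed molecules of the two sides. Set against B3LYP-D3(BJ)/def2-SVP, B3LYP/def2-SVP//B3LYP-D3(BJ)/def2-SVP raises the barrier, counted from the separated molecules, by 9.4 kcal/mol; both barriers are in electronic energy in the gas phase.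

Which values belong to the two levels that differ from the geometry's own level in basis set alone? One of them comes to an 8.4 kcal/mol barrier at B3LYP-D3(BJ)/6-31G(d)//B3LYP-D3(BJ)/def2-SVP in the gas phase, in electronic energy, above the separated molecules. With that barrier goes a reaction energy of -50.0 kcal/mol at B3LYP-D3(BJ)/6-31G(d)//B3LYP-D3(BJ)/def2-SVP in the gas phase, in electronic energy, between the separate, relaxed molecules of the two sides. Set against B3LYP-D3(BJ)/def2-SVP, B3LYP-D3(BJ)/6-31G(d)//B3LYP-D3(BJ)/def2-SVP moves the barrier, counted from the separated molecules, by 0.7 kcal/mol: the two values count as about the same; both barriers are in electronic energy in the gas phase.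

The second of the pair remains open. On those geometries it comes to a 14.8 kcal/mol barrier at B3LYP-D3(BJ)/def2-TZVP//B3LYP-D3(BJ)/def2-SVP in the gas phase, in electronic energy, above the separated molecules. The step itself then stands at a reaction energy of -39.9 kcal/mol at B3LYP-D3(BJ)/def2-TZVP//B3LYP-D3(BJ)/def2-SVP in the gas phase, in electronic energy, between the separate, relaxed molecules of the two sides. Set against B3LYP-D3(BJ)/def2-SVP, B3LYP-D3(BJ)/def2-TZVP//B3LYP-D3(BJ)/def2-SVP raises the barrier, counted from the separated molecules, by 5.7 kcal/mol; both barriers are in electronic energy in the gas phase.

Two levels are left, each differing from the geometry's own level in both functional and basis set. What do they give on the same geometries? The first of them yields a 14.6 kcal/mol barrier at M06-2X/6-311+G(d,p)//B3LYP-D3(BJ)/def2-SVP in the gas phase, in electronic energy, above the separated molecules. Beside it stands a reaction energy of -45.8 kcal/mol at M06-2X/6-311+G(d,p)//B3LYP-D3(BJ)/def2-SVP in the gas phase, in electronic energy, between the separate, relaxed molecules of the two sides. Set against B3LYP-D3(BJ)/def2-SVP, M06-2X/6-311+G(d,p)//B3LYP-D3(BJ)/def2-SVP raises the barrier, counted from the separated molecules, by 5.5 kcal/mol; both barriers are in electronic energy in the gas phase.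

The last level yields a 16.6 kcal/mol barrier at M06-2X/def2-TZVP//B3LYP-D3(BJ)/def2-SVP in the gas phase, in electronic energy, above the separated molecules. Its partner for the whole step is a reaction energy of -44.1 kcal/mol at M06-2X/def2-TZVP//B3LYP-D3(BJ)/def2-SVP in the gas phase, in electronic energy, between the separate, relaxed molecules of the two sides. Set against B3LYP-D3(BJ)/def2-SVP, M06-2X/def2-TZVP//B3LYP-D3(BJ)/def2-SVP raises the barrier, counted from the separated molecules, by 7.5 kcal/mol; both barriers are in electronic energy in the gas phase.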